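The first reaction is `C=[CH:2]CC(O)CO.O=[C:4]=[NH:3]>>C=[C:2](CC(O)CO)[C:4](=O)[NH2:3]`. The second reaction is `C/[CH:8]=[CH:10]\N.C[NH:5][CH:11]=O>>C[C@H:8]([C@H:10](N)[CH:11]=O)[NH:5]C`. Which stands higher, the barrier of the alkene diol's carbon-hydrogen bond adding across isocyanic acid or the barrier of the formamide's carbon-nitrogen bond adding across the double bond of the aminopropene, and by how much does the gap between them change from electronic energy to free energy?

I start with the first reaction and take its parts one at a time. The alkene is `C=[CH:2]CC(O)CO`. I count five carbons and two oxygens. A methylene end is double-bonded to C2. C2 bears the hydrogen H2 and a chain: a methylene carbon, then a carbon with a hydroxyl group, then a carbon with a second hydroxyl group at the end of the chain. Its partner is `O=[C:4]=[NH:3]`, isocyanic acid. C4 sits in the middle, double-bonded to oxygen on one side and to N3 on the other. N3 carries a hydrogen of its own.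

Now the changes. C4-C2 forms. N3-H2 forms. C2-H2 breaks. C4-N3 drops to a single bond. I go round the reacting atoms: C2 to H2, H2 to N3, N3 to C4, C4 back to C2. At the transition state these atoms form a ring of four atoms. Atom by atom, I can say what happens. C2 trades a hydrogen for a carbon. C4 goes from two double bonds to one double bond and two single bonds. N3 trades its double bond to C4 for a single bond and picks up a second hydrogen.

What stands at the end is `C=[C:2](CC(O)CO)[C:4](=O)[NH2:3]`. C2 still carries its double bond to the methylene end, and it now bears an amide group. C4 is the carbonyl carbon of that group. N3 is its nitrogen, with the former H2 on it. The diol chain comes through untouched.

On to the second reaction. One partner is `C/[CH:8]=[CH:10]\N`, a propene with an amino group. C8 and C10 are the carbons of its double bond. C8 bears a methyl group and C10 bears the amino group. The other partner is `C[NH:5][CH:11]=O`, a formamide. N5 carries a methyl group and a hydrogen, and it is bonded to the formyl carbon C11.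

Again I list the changes. C11-C10 forms. N5-C8 forms. N5-C11 breaks. C10-C8 drops to a single bond. I go round again: C8 to C10, C10 to C11, C11 to N5, N5 back to C8. At the transition state these reacting atoms also form a ring of four atoms. N5 trades C11 for C8. C11 trades N5 for C10. Every hydrogen stays on its atom: the one on N5 is on N5 at the end, and those on C8, C10 and C11 stay where they are drawn.

What stands at the end is `C[C@H:8]([C@H:10](N)[CH:11]=O)[NH:5]C`. C8 bears the methyl group and the methylamino group built on N5. C10 bears the amino group and the formyl group on C11. The drawing gives C8 and C10 as stereocentres.

I lay the two drawings next to each other. In each reaction two bonds form, one breaks and one drops to a single bond. In each a new carbon-carbon bond appears. The first reaction moves a hydrogen from carbon to nitrogen. The second reaction moves a nitrogen from one carbon to another. The first reaction keeps its alkene and builds an amide. The second reaction uses up its alkene and opens an amide.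

Now the pair as a pair: in the first reaction a hydrogen is among the atoms whose bonds form or break, in the second reaction none is; both start from two molecules and end as one; the two are paired because their electronic barriers lie within 5.0 kcal/mol, their heavy atoms within three, they share no molecule and are not of one class.

Each barrier is counted from the separated molecules; all stand at ωB97M-V/def2-TZVP on geometries from B3LYP-D3(BJ)/def2-SVP in the gas phase. A frequency calculation at B3LYP-D3(BJ)/def2-SVP gives the zero-point and thermal terms; the temperature is 298.15 K.

From electronic energy to free energy, the first reaction's barrier in kcal/mol reads 58.7 (electronic energy), 58.8 (zero-point energy added), 57.4 (enthalpy), 71.3 (free energy, harmonic, 1 atm), 69.4 (free energy, low modes after Grimme, 1 M).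

From electronic energy to free energy, the second reaction's barrier in kcal/mol reads 54.7 (electronic energy), 56.3 (zero-point energy added), 55.0 (enthalpy), 70.1 (free energy, harmonic, 1 atm), 68.1 (free energy, low modes after Grimme, 1 M).

From 1 atm to 1 M both free-energy barriers fall by 1.9 kcal/mol at 298.15 K (RT ln 24.46): in each reaction two molecules become one saddle point. The low modes' treatment after Grimme moves the first reaction's barrier by 0.0 and the second's by -0.1 kcal/mol in the last step, apart from the standard state.

In electronic energy the first reaction's barrier is the higher by 4.0 kcal/mol, in free energy (low modes after Grimme, 1 M) by 1.3 kcal/mol: the gap has shrunk by 2.7 kcal/mol. Zero-point energy gives -1.5, the step to enthalpy -0.1, the step to free energy -1.2 and the last step +0.1 kcal/mol to the first reaction's barrier less the second's; a plus raises the first reaction's barrier against the second's. No other step moves the gap as far as zero-point energy does; in 57 of every 100 pairs of this kind (a hydrogen at the changing bonds in one reaction alone; both from two molecules to one) chosen as this one is, computed alike, in which one step leads at all, the same step leads. With zero-point energy the first reaction's barrier changes by +0.1 and the second reaction's by +1.6 kcal/mol: the lower step is the first reaction's.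

C2-H2 is the bond that breaks, and it sits on the inner carbon of the terminal double bond, right beside the chain with the hydroxyl groups.

Counted off the drawings, the first reaction has eleven bonds to hydrogen at its start and the second twelve. Above 2,500 cm-1 the first reaction has eleven modes in the two separate molecules and ten at the saddle point, the second twelve and twelve; in both the first count equals the number of bonds to hydrogen atoms; the first reaction has one such mode fewer at its saddle point and one bond to hydrogen that breaks, C2-H2; the second reaction has none fewer and none that breaks. The first reaction's zero-point step has -4.7 from the modes above 2,500 cm-1 and +4.8 kcal/mol from all other modes together, the second's -0.6 and +2.2 kcal/mol: the part of the modes above 2,500 cm-1 is the lower in the first reaction. What the modes above 2,500 cm-1 take in the first reaction, all other modes together about give back. The zero-point step is the lower where a hydrogen is among the atoms whose bonds form or break, as in 67 of 100 pairs of this kind; here every pair of the kind is counted, whichever step leads, and only the two zero-point steps are compared.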